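`CC[C:7]#[N+:1][N-:5]C.CC[C:8](C)=[CH2:3]`

Two bonds have to be made, C7-C8 and N5-C3, in the labelled reaction `CC[C:7]#[N+:1][N-:5]C.CC[C:8](C)=[CH2:3]>>CC[C:7]1=[N:1][N:5](C)[CH2:3][C@:8]1(C)CC`. The step drawn here, read from left to right, is a 1,3-dipolar cycloaddition of a nitrile imine to an alkene. On the left, the nitrile imine is an open chain built on C7, N1 and N5. C7 carries an ethyl group and a triple bond to N1, N1 bears a formal positive charge and a single bond to N5, and N5 bears a formal negative charge and a methyl group. Its partner, the alkene, has a double bond between C8 and the terminal methylene carbon C3, and C8 also carries a methyl group and an ethyl group. On the right stands one neutral molecule, a five-membered ring of C7, N1, N5, C3 and C8, in which C3 is a methylene group between N5 and C8. No bond breaks in the drawing. C8-C3 drops to a single bond. C7-N1 drops to a double bond, the one multiple bond of the ring. N1 and N5 carry no formal charge on the product side. C8 has four carbon neighbours there and is drawn as a stereocentre of one configuration. A reaction energy is the difference between the separate, relaxed molecules of the two sides; the two levels differ in how the energy is computed, not in the structures: the geometries are those of B3LYP-D3(BJ)/def2-SVP; all energies are electronic energies in the gas phase. This step's reaction energy is -64.2 kcal/mol at B3LYP-D3(BJ)/def2-SVP and -69.6 kcal/mol at ωB97M-V/def2-TZVP: the reaction energy shifts by -5.4 kcal/mol. For this class (323 counted steps), the shift has its median at -5.1 kcal/mol; -6.4 kcal/mol to -2.9 kcal/mol holds eight of ten; this step, one of those counted, lies inside that span. With a further step of this class in hand, its reaction energy at B3LYP-D3(BJ)/def2-SVP less 5.1 kcal/mol stands for the one at ωB97M-V/def2-TZVP, with a margin of 2.2 kcal/mol (how far that span reaches from its median); it is the shift's spread that the margin measures: how near either level comes to the true value is another matter. This step by the rule: -64.2 kcal/mol less 5.1 kcal/mol comes to -69.3 kcal/mol; the value computed at ωB97M-V/def2-TZVP is -69.6 kcal/mol, 0.3 kcal/mol away, inside the margin.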